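How does the chain on this ring become a second ring, and what does the calculation say about the way there?

Good question, and the place to start is the reactant end of the path, where every bond is as drawn on the left of this reaction: `COCc1cc[c:4]([N:5]=[N+:9]=[N-:8])[n:2]c1>>COCc1cc[c:4]2[n:5][n:9][n:8][n:2]2c1`. On the left stands a six-membered ring with one nitrogen in it, N2, and with two substituents. One is the methoxymethyl group, which stands unchanged on both sides of the arrow. The other is a chain of three nitrogens hung on C4, the ring carbon next to N2. N5 is the chain atom joined to C4, N9 in the middle carries a formal plus charge, and N8 at the end of the chain carries a formal minus charge.

The step drawn here, read from left to right, is an azide-tetrazole ring closure.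

Now read the two sides against each other. On the right, N8 is bonded to N2. The drawn product holds a five-membered ring fused to the six-membered one, and both formal charges are gone. The one bond that forms is N2-N8, and no bond breaks. Further bonds change in order: in the Kekulé form, C4-N5 becomes double and N5-N9 and C4-N2 become single, while N9-N8 stays formally double and changes only in its computed order.

That leaves some plain questions for you to keep in mind. Does the path stop at an intermediate on the way? Where does the transition state lie? How high is it? How far has N2-N8 come there, and where is it half changed?

Two conventions are needed for the answers. For the energies, what follows is electronic energy at B3LYP-D3(BJ)/def2-SVP in the gas phase wherever nothing else is named, with each barrier counted from the minimum at the reactant end of the path. For the bonds, by bond order is meant the Wiberg bond order in the IAO basis.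

As for stops along the way, the path has a single stage. The place of the saddle point comes next: the transition state comes at 47% of the stretch of the path in which the bonds change, and judged by how far the bond changes have come, the transition state is early.

Look now at the gap between N8 and N2 in the region of the saddle point. There, at 49% of the stretch of the path in which the bonds change the electronic energy at B3LYP-D3(BJ)/def2-SVP in the gas phase is 20.4 kcal/mol above the minimum at the reactant end of the path, with N2-N8 at 1.97 Å (bond order 0.46).

For the height of the climb, the calculation gives a barrier of 20.4 kcal/mol in electronic energy above the minimum at the reactant end of the path at B3LYP-D3(BJ)/def2-SVP in the gas phase. Beside it stands a barrier of 19.9 kcal/mol in electronic energy above the minimum at the reactant end of the path at ωB97M-V/def2-TZVP//B3LYP-D3(BJ)/def2-SVP in the gas phase.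

Back to the new bond and the remaining question about it. On that count, N2-N8 is half changed at 60% of the stretch of the path in which the bonds change.

Then turn to the closing ring and read the distance N2-N8 once more. Here, at 98% of the stretch of the path in which the bonds change the electronic energy at B3LYP-D3(BJ)/def2-SVP in the gas phase is 5.2 kcal/mol above the minimum at the reactant end of the path, with N2-N8 at 1.43 Å (bond order 1.11).

The point at 98% of that stretch is not the path's end: its energy stands 4.2 kcal/mol above the minimum at the product end of the path. The step has a reaction energy of 1.0 kcal/mol in electronic energy between the minima at the two ends of the path at B3LYP-D3(BJ)/def2-SVP in the gas phase. With the geometries unchanged, a better level, ωB97M-V/def2-TZVP, gives this step a reaction energy of -4.9 kcal/mol. In electronic energy the step is therefore downhill, not uphill.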